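Look at the starting molecule with me before anything changes: `O=[CH:6][O:7][C@H:2]1[O:9][C:3]1=O`, or without labels `O=CO[C@H]1OC1=O`. What do you see? A three-membered ring with a formyloxy group hanging from it. The ring atoms are C2, O9 and C3. C3 carries a carbonyl oxygen outside the ring. C2 carries one hydrogen and the oxygen O7. O7 in turn is bonded to the formyl carbon C6, which has a hydrogen and a carbonyl oxygen of its own. As drawn, C2 is a stereocentre.

Which of several like atoms carries a label into the next step is our convention, no finding; otherwise an atom keeps its label throughout. From the first structure to the last, by the labels: C2-C6 is there at the end and was not at the start; C3-C2, C6-O7 and C2-O9 were there at the start and are not at the end; C3-C6 forms and breaks again on the way.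

That leaves you with questions. What does each of the two steps do to the skeleton? How high is each barrier? Where is the highest point of the chain, and where does the chain stop?

Take the first step. In step 1 C3-C6 forms and C3-C2 and C6-O7 break. What molecule does that give? It gives `O=[CH:6][C:3](=O)[O:9][CH:2]=[O:7]`, plainly `O=COC(=O)C=O`. Read it against the reactant, atom by atom. The small ring is gone and you hold an open chain. C6 is now bonded to C3, and it has kept its hydrogen and its carbonyl oxygen. C3 has kept its carbonyl oxygen and its bond to O9. O9 bridges C3 and C2, as it did in the ring. C2-O7 rises to a double bond, and C2 with its hydrogen has become a formyl carbon.

What does the saddle point look like? The reacting atoms C2, C3, C6 and O7 form a ring of four atoms there. A word on the measures that you are about to read: bond orders are Wiberg bond orders in the IAO basis and charges are IAO charges, at B3LYP-D3(BJ)/def2-SVP on the data set's geometries. The optimised geometry has C3-C2 at 1.80 Å and C6-O7 at 1.78 Å and C3-C6 at 2.07 Å at the saddle point of step 1. How much bonding sits in each of these three contacts? You find a bond order of 0.43 for C3-C2, a bond order of 0.45 for C6-O7 and a bond order of 0.32 for C3-C6. The fourth edge of that ring shows a bond order of 1.41 for C2-O7.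

How high does this saddle point stand? For that you need the conventions of the energies.

What is given here are electronic energies, without zero-point or thermal corrections, at B3LYP-D3/TZVP in the gas phase, and a barrier counts from the side before its step, each molecule optimised on its own. From the RGD1 data set come the energies, at B3LYP-D3/TZVP; from us the bond orders and charges, at B3LYP-D3(BJ)/def2-SVP on its geometries; the set tied each saddle point to its reaction by a trained classifier and reports no path followed from any of them at a DFT level. The data set lists step 1 in the opposite direction: there the side told here as the reactant is listed as the product, and the barrier told here is counted from the data set's own energies of the saddle point and of that side.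

With that said, the calculation gives a barrier of 61.6 kcal/mol for step 1. And the open chain against the ring compound? Here you have a reaction energy of -18.0 kcal/mol for step 1. The way back comes with a reverse barrier of 79.6 kcal/mol for step 1.

Now the second step, with the open chain as its reactant. In step 2 C2-C6 forms and C3-C6 and C2-O9 break. What does that give? Two molecules: `O=[C:3]=[O:9]` and `O=[CH:6][CH:2]=[O:7]`, plainly `O=C=O` and `O=CC=O`. Read them off in turn. One is carbon dioxide. It holds C3 with its carbonyl oxygen and O9, and C3-O9 rises to a double bond. Its companion is glyoxal. There the formyl carbons C6 and C2 are bonded to each other, and each of them has its hydrogen and its carbonyl oxygen. The carbonyl oxygen on C2 is O7.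

And the saddle point this time? The reacting atoms C2, C6, C3 and O9 form a ring of four atoms. Its geometry has C2-C6 at 2.06 Å and C3-C6 at 1.90 Å and C2-O9 at 1.87 Å at the saddle point of step 2. What do the bond orders say of these three contacts? They come out as a bond order of 0.31 for C2-C6, a bond order of 0.44 for C3-C6 and a bond order of 0.35 for C2-O9. On the fourth edge of the ring you read a bond order of 1.45 for C3-O9.

How high is it? The computed answer is a barrier of 53.2 kcal/mol for step 2. For the two products against the open chain you get a reaction energy of -13.4 kcal/mol for step 2. The way back shows a reverse barrier of 66.6 kcal/mol for step 2.

You have reached the final side, and you can set the two steps on one scale.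

We have joined these steps, which the data set holds as separate entries: one entry's product is the next entry's reactant, and its energies in the two entries agree within 0.05 kcal/mol. The numbers do not say that a molecule would take this road.

Begin with the heights of the saddle points on that common scale. For the second one: the product of step 1 lies 18.0 kcal/mol below the starting molecule; step 2's barrier is 53.2 kcal/mol; so its saddle point lies 35.2 kcal/mol above the starting molecule. Over both: the highest point of this chain is the saddle point of step 1, 61.6 kcal/mol above the starting molecule.

Then comes the far side of the chain, and the two barriers held against each other. This chain ends 31.4 kcal/mol below the starting molecule. Step 1 has the largest barrier, 61.6 kcal/mol, which is also the largest rise to any later saddle point: judged by electronic energy, it is the slowest step of this chain.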